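I begin with what is drawn: `C/[CH:7]=[CH:4]/[CH:5]=[CH:9]/Cl.Clc1cccc(C[CH:2]=[O:1])c1>>C[C@H:7]1[CH:4]=[CH:5][C@@H:9](Cl)[C@H:2](Cc2cccc(Cl)c2)[O:1]1`. Two bonds have to be made, C9-C2 and C7-O1. Nothing is drawn as lost outright. The rest is a shift of double bonds. C2-O1 drops to a single bond. C4-C7 drops to a single bond. C9-C5 drops to a single bond. C5-C4 rises to a double bond.

Now I read the product. It has one ring of six atoms, with O1, C2, C9, C5, C4 and C7 in that sequence around it. C7 carries the methyl group. C9 carries the chlorine. C2 carries a methylene group joined to the chlorinated benzene ring.

As drawn, from left to right, this step is a hetero-Diels-Alder reaction of a diene with a heterodienophile.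

The saddle point I am after is the exo one, and its reacting atoms form a ring of six atoms. How high is that saddle point? What number do I get when I hold the geometries and swap the energy method? What does a continuum solvent do to it? Where does the step end?

The word barrier needs a definition before I quote anything. Unless something else is named, an energy here is an electronic energy at ωB97M-V/def2-TZVP on geometries from B3LYP-D3(BJ)/def2-SVP in the gas phase and a barrier is counted from the separated molecules.

For this saddle point I write down a barrier of 20.0 kcal/mol above the separated molecules, in electronic energy at ωB97M-V/def2-TZVP//B3LYP-D3(BJ)/def2-SVP in the gas phase. That is one number for one saddle point. Now I hold the structures still and change the method.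

The barrier in electronic energy above the separated molecules in the gas phase, always with the saddle point and the minima on both sides as optimised at B3LYP-D3(BJ)/def2-SVP, comes to 12.9 kcal/mol at B3LYP-D3(BJ)/def2-SVP, 13.5 kcal/mol at B3LYP-D3(BJ)/6-31G(d), 11.6 kcal/mol at PBE0-D3(BJ)/def2-SVP and 20.0 kcal/mol at ωB97M-V/def2-TZVP.

I go on with one comparison at a time, each against the level of the geometries. Set against B3LYP-D3(BJ)/def2-SVP, B3LYP-D3(BJ)/6-31G(d)//B3LYP-D3(BJ)/def2-SVP moves the barrier, counted from the separated molecules, by 0.6 kcal/mol: the two values count as about the same; both barriers are in electronic energy in the gas phase. I note that and take the remaining method. Set against B3LYP-D3(BJ)/def2-SVP, PBE0-D3(BJ)/def2-SVP//B3LYP-D3(BJ)/def2-SVP lowers the barrier, counted from the separated molecules, by 1.3 kcal/mol; both barriers are in electronic energy in the gas phase.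

The medium comes next. Two solvents and two continuum models make four cases, and I go through them one by one. Going from the gas phase to a conductor-like polarizable continuum model of acetonitrile at B3LYP-D3(BJ)/def2-SVP, in electronic energy, raises the barrier, counted from the separated molecules, by 2.6 kcal/mol. Going from the gas phase to the SMD (solvation model based on density) continuum model of acetonitrile at B3LYP-D3(BJ)/def2-SVP, in electronic energy, raises the barrier, counted from the separated molecules, by 3.1 kcal/mol. I turn to the other solvent. Going from the gas phase to a conductor-like polarizable continuum model of toluene at B3LYP-D3(BJ)/def2-SVP, in electronic energy, raises the barrier, counted from the separated molecules, by 1.4 kcal/mol. In the remaining case, going from the gas phase to the SMD (solvation model based on density) continuum model of toluene at B3LYP-D3(BJ)/def2-SVP, in electronic energy, raises the barrier, counted from the separated molecules, by 2.5 kcal/mol.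

Now the other end of the path. The step has a reaction energy of -21.8 kcal/mol between the minima at the two ends of the path, in electronic energy at B3LYP-D3(BJ)/def2-SVP in the gas phase. The path closes with a reaction energy of -26.0 kcal/mol between the minima at the two ends of the path, in electronic energy at ωB97M-V/def2-TZVP//B3LYP-D3(BJ)/def2-SVP in the gas phase.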